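Student: What happens to the bonds when this nitrile oxide meets this alkene, and how high is the barrier?

Tutor: Start with the drawing, `Br[C:1]#[N+:5][O-:9].C[C:6](C)=[CH:8]c1ccc(Cl)cc1>>C[C:6]1(C)[O:9][N:5]=[C:1](Br)[C@@H:8]1c1ccc(Cl)cc1`, and with the groups on the atoms that react. On the left, C1 carries the bromine and is bonded to N5, which bears a formal positive charge. N5 in turn carries O9, which bears a formal negative charge. So the three atoms C1, N5 and O9 form a chain, with C1 and O9 as its two ends. In the other molecule, C6 and C8 are joined by the double bond. C6 carries two methyl groups. C8 carries one hydrogen and a chlorophenyl ring, with the chlorine para to the point where the ring meets C8.

Now compare the right side. Two bonds form: C1-C8 and O9-C6. C1 joins C8 and O9 joins C6, so the oxygen ends up on the carbon with the two methyl groups, and the carbon with the bromine ends up beside the carbon with the ring. In the same step C8-C6 drops to a single bond. C1-N5 is drawn triple on the left and double on the right. The product as drawn holds a five-membered ring. Its members are C1, N5, O9, C6 and C8. The bromine stays on C1, the two methyl groups stay on C6, and the ring stays on C8, which now carries four different groups.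

The step drawn here, read from left to right, is a 1,3-dipolar cycloaddition of a nitrile oxide to an alkene. The path runs in one stage.

Two conventions come in now. What follows is electronic energy at B3LYP-D3(BJ)/def2-SVP in the gas phase, with each barrier counted from the complex of the two partners, wherever nothing else is named. The bond orders are of Wiberg's kind, in the IAO basis.

Where does the transition state lie? The transition state comes at 25% of the stretch of the path in which the bonds change. The two distances to read are those from C1 to C8 and from O9 to C6. The point at 25% of the stretch of the path in which the bonds change has an electronic energy at B3LYP-D3(BJ)/def2-SVP in the gas phase of 13.1 kcal/mol above the complex of the two partners, with 2.27 Å for C1-C8 (bond order 0.25), 2.43 Å for O9-C6 (0.17).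

How high is the barrier? The calculation gives a 13.1 kcal/mol barrier in electronic energy above the complex of the two partners at B3LYP-D3(BJ)/def2-SVP in the gas phase. Beside it stands a 15.8 kcal/mol barrier in electronic energy above the complex of the two partners at ωB97M-V/def2-TZVP//B3LYP-D3(BJ)/def2-SVP in the gas phase.

How far have the two forming bonds come at the transition state? At the transition state the two forming bonds stand, on average, at 22% of their change in bond order; under 40% counts as early and over 60% as late, so it is early; the per cent of the stretch measures something else, the place on the way.

Then look again at C1-C8 and O9-C6. The point at 74% of the stretch of the path in which the bonds change has an electronic energy at B3LYP-D3(BJ)/def2-SVP in the gas phase of 15.1 kcal/mol below the complex of the two partners, with 1.67 Å for C1-C8 (bond order 0.87), 1.94 Å for O9-C6 (0.62). The path goes on beyond the point at 74% of that stretch: the energy there is still 28.2 kcal/mol above the minimum at the product end of the path. The step has a reaction energy that comes to -43.3 kcal/mol in electronic energy between the minima at the two ends of the path at B3LYP-D3(BJ)/def2-SVP in the gas phase. With the geometries unchanged, a better level, ωB97M-V/def2-TZVP, gives this step a reaction energy of -54.0 kcal/mol.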